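`C[C@H:1](c1ccc(F)cc1)[N:3]([C:2]([c:4]1cc2c(c[cH:5]1)OCC2)=[O:6])[CH2:7]c1cccc(C(=O)O)c1`

A: Every bond stays in place, and C1 keeps its configuration on both sides of the step. Here is the molecule: `C[C@H:1](c1ccc(F)cc1)[N:3]([C:2]([c:4]1cc2c(c[cH:5]1)OCC2)=[O:6])[CH2:7]c1cccc(C(=O)O)c1`

B: The step is a turn around the bond from carbon to nitrogen in a tertiary amide.

A: Then C2-N3 is the axis. C2 carries O6 and the aromatic carbon C4, which belongs to a benzene ring fused to a ring holding an oxygen atom. C5 is the aromatic carbon bonded to C4. On the other end, N3 carries C1 and C7. C1 bears a methyl group, a hydrogen and a para-fluorophenyl ring, and C7 is a methylene group leading to a benzene ring with a carboxylic acid at its meta position.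

B: The source of both energies and geometries is a neural network potential named OrbMol v2.

A: The drawing leaves several things open. Which group on N3 lies beside O6 at each end of the step, and how far does each group swing?

B: The side of O6 is held by C1 in the first minimum and by C7 in the second minimum. The torsion O6-C2-N3-C1 goes from about 10° in the first minimum to 76° at the saddle and to about 140° in the second minimum. The torsion O6-C2-N3-C7 is about -160° in the first minimum, -74° at the saddle and about -10° in the second minimum.

A: Where do those two groups go at the top of the turn?

B: At the saddle point both groups on N3 lean toward O6, one on each face of the carbonyl plane.

A: Does the axis itself respond, and does N3 keep its shape?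

B: C2-N3 is 1.37 Å in the first minimum, 1.43 Å at the saddle and 1.38 Å in the second minimum. The sum of the three bond angles at N3 goes from 359° in the first minimum to about 355° at the transition state and to 355° in the second minimum.

A: Does the fused ring system on C4 stay put during all this?

B: C2-C4 turns as well on the way. The departure from flat about C2-C4 reads about 5° in the transition state, against about 45° in the first minimum and about 45° in the second minimum. In the first minimum C2-C4 is 1.50 Å, at the transition state 1.48 Å, in the second minimum 1.50 Å.

A: What does the climb cost?

B: The scale is gas-phase electronic energy, from the first minimum, except where stated. The path crosses a saddle point 12.8 kcal/mol above the start in electronic energy, and the thermal correction leaves 12.8 kcal/mol as the free energy of activation at 298 K (low modes after Grimme). The path was traced from a single initial conformer.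

A: Where does the far end of the path sit?

B: The second minimum sits 3.7 kcal/mol above the first in electronic energy. In free energy at 298 K, end minus start is 4.2 kcal/mol. That leaves 9.1 kcal/mol in electronic energy for the reverse step.

A: What level stands behind all these energies?

B: The potential imitates ωB97M-V in def2-TZVPD.

A: And the other route across the top, with each group passing on the opposite face?

B: Only one of the two paths over the top was computed.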